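Let's begin with the drawing: `C=CC[N:5]=[N+:4]=[N-:3].C[C:8](C(=O)C(F)(F)F)=[CH2:2]>>C=CC[N:5]1[N:4]=[N:3][C@@:8](C)(C(=O)C(F)(F)F)[CH2:2]1`. Look at what sits on the reacting atoms. N5 carries an allyl group and ends a chain of three nitrogens, N5, N4 and N3. In the other molecule, C2 is a bare methylene end. Its neighbour C8 carries a methyl group and a carbonyl group, and that carbonyl group bears a trifluoromethyl group.

What has to happen? N5-C2 forms and N3-C8 forms, and a ring of five atoms closes. C2-C8 drops to a single bond, and so does N5-N4. The step drawn here, read from left to right, is a 1,3-dipolar cycloaddition of an azide to an alkene.

In the saddle point the five reacting atoms form a ring, and the carbonyl group on C8 is s-cis. How high is that saddle point? And how far does your answer move when you change the kind of energy, the level of theory or the medium?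

Here is our convention: the level is ωB97M-V/def2-TZVP//B3LYP-D3(BJ)/def2-SVP in the gas phase and the energies are given in electronic energy, unless something else is named; a barrier is counted from the separated molecules. Our reference is a barrier in electronic energy above the separated molecules at ωB97M-V/def2-TZVP//B3LYP-D3(BJ)/def2-SVP in the gas phase that comes to 15.0 kcal/mol.

What happens as you leave the bare electronic energy behind? One kind along, you meet a barrier in electronic energy with zero-point energy above the separated molecules at ωB97M-V/def2-TZVP//B3LYP-D3(BJ)/def2-SVP in the gas phase that comes to 16.2 kcal/mol. The next kind brings a barrier in enthalpy above the separated molecules at ωB97M-V/def2-TZVP//B3LYP-D3(BJ)/def2-SVP in the gas phase that comes to 15.6 kcal/mol.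

The free energy of activation is the difference in free energy between the saddle point and the separated molecules in their chosen standard state. The calculation arrives at a barrier in free energy (harmonic, 1 atm) above the separated molecules at ωB97M-V/def2-TZVP//B3LYP-D3(BJ)/def2-SVP in the gas phase that comes to 30.1 kcal/mol. Treat the low modes another way and you find a barrier in free energy (low modes after Grimme, 1 atm) above the separated molecules at ωB97M-V/def2-TZVP//B3LYP-D3(BJ)/def2-SVP in the gas phase that comes to 30.3 kcal/mol. And the standard state? Switch it and you have a barrier in free energy (harmonic, 1 M) above the separated molecules at ωB97M-V/def2-TZVP//B3LYP-D3(BJ)/def2-SVP in the gas phase that comes to 28.2 kcal/mol, alongside a barrier in free energy (low modes after Grimme, 1 M) above the separated molecules at ωB97M-V/def2-TZVP//B3LYP-D3(BJ)/def2-SVP in the gas phase that comes to 28.4 kcal/mol.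

Let's keep the geometries and change the method. On the geometries optimised at B3LYP-D3(BJ)/def2-SVP, the saddle point's and those of the minima on both sides, the barrier in electronic energy above the separated molecules in the gas phase comes to 7.2 kcal/mol at B3LYP-D3(BJ)/def2-SVP, 6.7 kcal/mol at PBE0-D3(BJ)/def2-SVP, 13.8 kcal/mol at ωB97X-D/6-311+G(d,p), 17.0 kcal/mol at ωB97X-D/def2-TZVP and 15.0 kcal/mol at ωB97M-V/def2-TZVP. How does each compare with the level of the geometries themselves? Going from B3LYP-D3(BJ)/def2-SVP to PBE0-D3(BJ)/def2-SVP//B3LYP-D3(BJ)/def2-SVP, in electronic energy in the gas phase, moves the barrier, counted from the separated molecules, by 0.5 kcal/mol, which counts as about the same. Going from B3LYP-D3(BJ)/def2-SVP to ωB97X-D/6-311+G(d,p)//B3LYP-D3(BJ)/def2-SVP, in electronic energy in the gas phase, raises the barrier, counted from the separated molecules, by 6.6 kcal/mol. Going from B3LYP-D3(BJ)/def2-SVP to ωB97X-D/def2-TZVP//B3LYP-D3(BJ)/def2-SVP, in electronic energy in the gas phase, raises the barrier, counted from the separated molecules, by 9.8 kcal/mol.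

What about a medium around the molecules? Going from the gas phase to a conductor-like polarizable continuum model of acetonitrile at B3LYP-D3(BJ)/def2-SVP, in electronic energy, moves the barrier, counted from the separated molecules, by 0.7 kcal/mol, which counts as about the same, and going from the gas phase to the SMD (solvation model based on density) continuum model of acetonitrile at B3LYP-D3(BJ)/def2-SVP, in electronic energy, moves the barrier, counted from the separated molecules, by 0.7 kcal/mol, which counts as about the same. Going from the gas phase to a conductor-like polarizable continuum model of toluene at B3LYP-D3(BJ)/def2-SVP, in electronic energy, moves the barrier, counted from the separated molecules, by 0.5 kcal/mol, which counts as about the same, and going from the gas phase to the SMD (solvation model based on density) continuum model of toluene at B3LYP-D3(BJ)/def2-SVP, in electronic energy, moves the barrier, counted from the separated molecules, by 0.7 kcal/mol, which counts as about the same.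

Where does the step lead, then? The ring closes with a reaction energy in electronic energy between the minima at the two ends of the path at B3LYP-D3(BJ)/def2-SVP in the gas phase that comes to -19.9 kcal/mol. The step also shows a reaction energy in electronic energy between the minima at the two ends of the path at ωB97M-V/def2-TZVP//B3LYP-D3(BJ)/def2-SVP in the gas phase that comes to -24.6 kcal/mol.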